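We begin with what the forecaster could see: the structures, the bonds that change, the level, the medium and what was asked. It could see no number of the calculation. On the board stands `C/[CH:6]=[CH:2]/[CH:4]=[O:3].CS/[CH:8]=[CH:1]/C>>CS[C@@H:8]1[O:3][CH:4]=[CH:2][C@@H:6](C)[C@H:1]1C`. The step drawn here, read from left to right, is a hetero-Diels-Alder reaction of a heterodiene with an alkene. The group on the alkene carbon without the donor sits under the heterodiene's two inner atoms, and the donor group on the alkene points away from them. Partner A is `C/[CH:6]=[CH:2]/[CH:4]=[O:3]`, which bears C2, O3, C4 and C6, and partner B is `C/[CH:1]=[CH:8]/SC`, which bears C1 and C8.

Let us read the drawing slowly. C6-C1 forms and O3-C8 forms, and the product carries a six-membered ring. C4-O3 drops to a single bond. C6-C2 drops to a single bond as well, and so does C1-C8. C2-C4 rises to a double bond.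

Now we follow the forecaster from these structures. The forecaster reasoned that the sulfur lone pair would make C1 the nucleophilic end of partner B. It expected C6 to be the electrophilic end of partner A. C6-C1 should then be the well advanced bond at the transition state, and O3-C8 should lag far behind as the clearly longer contact. The forecaster pictured C8 as a centre that would need to close only later in the ring formation. The forecaster concluded that the transition state would be central. It expected the methyl groups on C6 and C1 to raise the barrier somewhat. It thought partner A would lack any further activation, and it expected that to add to the climb.

Now we turn to the calculation. The optimised saddle point carries a single imaginary frequency of 480i cm-1, and the path runs in one stage. We start with the carbon end, where the structure has C6-C1 at 1.94 Å at the transition state. The forecast of 2.05 Å for C6-C1 is 0.11 Å longer than the calculated value and counts as a hit. At the oxygen end we find O3-C8 at 2.35 Å. For this distance, the forecast of 2.60 Å for O3-C8 is 0.25 Å longer than the calculated value. To give these lengths a scale, we write down the other end of the path, with C6-C1 at 1.55 Å at the product end of the path and O3-C8 at 1.42 Å.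

How far have the bonds come? For that question, by bond order is meant the Wiberg bond order in the IAO basis, by charge the IAO charge, at B3LYP-D3(BJ)/def2-SVP. The optimised structure has a bond order of 0.54 for C6-C1 at the transition state and a bond order of 0.21 for O3-C8. Within partner A we find a bond order of 1.53 for C4-O3 and a bond order of 1.38 for C2-C4. Partner B holds a bond order of 1.36 for C1-C8. Put as progress, C6-C1 stands at 55% of its change in bond order, and O3-C8 stands at 22% of its change in bond order. On average the two forming bonds stand at 38% of their change in bond order. In the imaginary mode, C6-C1 makes up 87% of the stretching of the two forming bonds in the imaginary mode. Turning to the look of the saddle point as a whole, the blind forecast that the transition state would be central does not hold: the transition state is early.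

Next we put the orbitals of the two partners on the board. The gap from the HOMO of partner A to the LUMO of partner B at B3LYP-D3(BJ)/def2-SVP, 7.1 eV, is larger than the gap from the HOMO of partner B to the LUMO of partner A at B3LYP-D3(BJ)/def2-SVP, 3.9 eV. What happens to the charge of each partner? Partner A has taken up 0.27 e of charge at the transition state.

Now we need energies. The level is ωB97X-D/def2-SVP//B3LYP-D3(BJ)/def2-SVP in the gas phase, the energies are given in electronic energy and a barrier is counted from the complex of the two partners, unless something else is named. What does it cost to bring the two partners into this shape? The electronic distortion energy of partner A at B3LYP-D3(BJ)/def2-SVP in the gas phase, 21.6 kcal/mol, is larger than that of partner B, 13.2 kcal/mol. Against this stands an electronic interaction energy of -21.6 kcal/mol between the two distorted partners at the transition state at B3LYP-D3(BJ)/def2-SVP in the gas phase. Across the whole step, the calculation arrives at a reaction energy of -26.0 kcal/mol between the minima at the two ends of the path, in electronic energy at ωB97X-D/def2-SVP//B3LYP-D3(BJ)/def2-SVP in the gas phase.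

That leaves the height of the saddle point itself. On the geometries optimised at B3LYP-D3(BJ)/def2-SVP, the saddle point's and those of the minima on both sides, the barrier in electronic energy above the complex of the two partners in the gas phase comes to 20.9 kcal/mol at B3LYP-D3(BJ)/def2-SVP, 22.7 kcal/mol at M06-2X/6-311+G(d,p), 24.6 kcal/mol at ωB97M-V/def2-TZVP, 24.4 kcal/mol at ωB97X-D/6-311+G(d,p) and 24.3 kcal/mol at ωB97X-D/def2-SVP. The blind forecast of 22.0 kcal/mol for the barrier in electronic energy above the complex of the two partners at ωB97X-D/def2-SVP//B3LYP-D3(BJ)/def2-SVP in the gas phase lies 2.3 kcal/mol under the calculated value.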